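`O=C([C@H]1CN(CCC1)CC=C=[CH:2][c:1]1[c:8]([cH:3]ccc1)-[c:7]1[cH:9]ccc[c:6]1-[c:10]1ccccc1)O`
`c1c(Cl)c[c:15]([Cl:12])[c:14](-[c:11]2[n:19](-[c:18]3ccc(S(=O)(=O)N)cc3)c(c(C(=O)CC)[cH:16]2)C)[cH:13]1`
`c1(CCCC)nc(Cl)c(CO)n1Cc1cc[c:24](-[c:26]2ccc[cH:27][c:20]2-[c:22]2[nH:21]nn[c:25]2C#N)cc1`

I start at the bond that turns, C8-C7 in `O=C([C@H]1CN(CCC1)CC=C=[CH:2][c:1]1[c:8]([cH:3]ccc1)-[c:7]1[cH:9]ccc[c:6]1-[c:10]1ccccc1)O`, compound P. It joins one benzene ring to another. Next to the axis of compound P, C3 bears a hydrogen, C1 bears an alkene or imine carbon, C9 bears a hydrogen and C6 bears an aryl ring. From C2 an allene chain runs out to the nitrogen of a piperidine ring, and that ring carries a carboxylic acid. The ring on C6 is a plain phenyl group.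

The origin of the energies and coordinates is OrbMol v2, a neural network potential.

Now I move to C14-C11 in `c1c(Cl)c[c:15]([Cl:12])[c:14](-[c:11]2[n:19](-[c:18]3ccc(S(=O)(=O)N)cc3)c(c(C(=O)CC)[cH:16]2)C)[cH:13]1`, compound Q. Here a benzene ring meets a pyrrole ring. Around C14-C11 of compound Q, C13 bears a hydrogen, C15 bears a chlorine, C16 bears a hydrogen and N19 bears an aryl ring. The benzene ring holds a second chlorine opposite C14. The pyrrole ring also carries a methyl group and a propanoyl group, and the ring on N19 holds a sulfonamide opposite C18.

Last I take C20-C22 in `c1(CCCC)nc(Cl)c(CO)n1Cc1cc[c:24](-[c:26]2ccc[cH:27][c:20]2-[c:22]2[nH:21]nn[c:25]2C#N)cc1`, compound R. A benzene ring meets a triazole ring at this bond. Of the four atoms beside the axis of compound R, C25 bears a cyano group, N21 bears a hydrogen, C26 bears an aryl ring and C27 bears a hydrogen. Beyond C24 I find a benzene ring, then a methylene link, then an imidazole ring with a butyl chain, a chlorine and a hydroxymethyl group.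

In each the step is the passage of two joined aromatic rings through a common plane.

I walk through compound P first. At the transition state C1 of compound P faces C9 and C3 faces C6. At the transition state the angle between the two ring planes of compound P comes to 1°; it is about 65° before the turn and about 65° after the turn. At the saddle point, where C1 of compound P meets C9, H2···H9 is down to 2.02 Å. C2-C1 of compound P turns as well on the way, and C6-C10 of compound P turns as well on the way.

I go through compound Q the same way. In the flat form of compound Q C15 lines up with C16, and C13 with N19. Before the turn the twist of one ring against the other of compound Q is about 60°, at the transition state 0°, after the turn about 70°. Where C15 of compound Q passes C16, the nearest approach is Cl12···H16 at 2.37 Å. A turn about N19-C18 of compound Q comes with the motion.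

Then I follow compound R. At the saddle point C26 of compound R faces N21 and C27 faces C25. The twist of one ring against the other of compound R reads 0° at the transition state, against about 45° before the turn and about 40° after the turn. Where C26 of compound R passes N21, the nearest approach is C24···H21 at 2.26 Å. The group joined through C24-C26 of compound R turns as well.

The molecules differ in more than the groups beside the axis.

How do the three barriers rank? I set my scale first.

Barriers start from the starting minimum, in gas-phase electronic energy.

I read a saddle point 18.2 kcal/mol above the start for compound P. I read a climb of 8.7 kcal/mol to the saddle point for compound Q. I read a climb of 2.4 kcal/mol to the saddle point for compound R.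

One starting conformer of each molecule was followed.

I check the ends of each path as well. The end minus the start of compound P is 0.4 kcal/mol, too little to call one the lower. End minus start of compound Q comes to 0.3 kcal/mol, and the two count as level.

The potential stands in for ωB97M-V in def2-TZVPD.

The end of compound R lies at 0.4 kcal/mol against the start, which counts as level.

Each molecule has one located transition state here, and more may exist.

I line the three climbs up side by side and write down the order.

The barriers rise in the order compound R, compound Q, compound P.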